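Let us read the drawing before anything else: `C[C:3](C)([O:7][O:2][C:6](N)=O)[CH3:8]`. C3 is a quaternary carbon bearing three methyl groups, one of which is C8, and the oxygen O7. O7 is bonded to O2, so we have a peroxide link, and O2 sits on the carbonyl carbon C6, which also carries an amino group and the carbonyl oxygen. On the product side we draw `C[C:3](C)=[O+:7][O-:2]` and `N[C:6](=O)[CH3:8]`.

Setting the two drawings side by side, the bookkeeping is this. C3-C8 breaks. C6-O2 breaks. C8-C6 forms, which puts the methyl group on the carbonyl carbon. C3-O7 rises to a double bond, and O7 and O2 pick up formal plus and minus charges while staying bonded to each other. The reacting atoms C3, O7, O2, C6 and C8 close a ring of five atoms at the transition state.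

What do we want to know? How long are the three forming and breaking bonds at the saddle point? How much of its change has each made there? Does the saddle point look like the reactant or like the products? And how high is the barrier for shifting a methyl group in this manner?

The RGD1 data set reports no path followed from this saddle point at a DFT level; it assigned the saddle point to this reaction with a trained classifier. The saddle point and the energies are the set's: electronic energies at B3LYP-D3/TZVP in the gas phase, each side as the set optimised it, each molecule on its own. Ours, at B3LYP-D3(BJ)/def2-SVP on the set's geometries, are the bond orders (Wiberg, IAO basis) and the IAO charges.

On the geometry, the optimised saddle point has C8-C6 at 2.02 Å and C6-O2 at 1.72 Å and C3-C8 at 2.32 Å at the transition state. Now the methyl carbon C8 sits between its two carbon partners, and we ask how strongly each holds it: we find C8-C6 with a bond order of 0.51 and C3-C8 with a bond order of 0.31. For the two bonds that break, the bond order of C3-C8 at the transition state, 0.31, is smaller than that of C6-O2, 0.54. The bond that becomes the double bond of the carbonyl oxide appears as C3-O7 with a bond order of 1.29 at the transition state.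

As shares of change: C8-C6 has made 52% of its change in bond order, C6-O2 has made 42% of its change in bond order, and C3-C8 has made 69% of its change in bond order. Pooling them, on average the three forming and breaking bonds stand at 54% of their change in bond order. On where the saddle point stands between the two sides, this is a central transition state.

Now the energies. The calculation gives a barrier of 97.7 kcal/mol above the reactant. The step comes out with a 42.7 kcal/mol reaction energy. For the way back, there is a reverse barrier of 54.9 kcal/mol above the separate products.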